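Both members start from a five-membered ring with one oxygen atom, `C[c:3]1o[cH:1][c:9](N)[c:2]1C` in the methyl member and `C[c:2]1[c:9](N)[cH:1]o[c:3]1O` in the hydroxy member. The ring oxygen is flanked by C3 and C1; C1 bears a hydrogen, C9 an amino group and C2 a methyl group in both. The one change sits on C3, which bears a methyl group in one member and a hydroxy group in the other. C3 is itself a reacting atom: the bond C3-C1 forms across the ring, as the labelled reaction `C[c:3]1o[cH:1][c:9](N)[c:2]1C>>C[C:3]12O[CH:1]1[C:9](N)=[C:2]2C` shows, and the drawn product `C[C:2]1=[C:9](N)[CH:1]2O[C:3]12C` holds a three-membered ring with the oxygen fused to a four-membered carbon ring. In the hydroxy product `C[C:2]1=[C:9](N)[CH:1]2O[C:3]12O` the atom C3 is bonded to two oxygen atoms.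

The forecaster reasoned that the main cost of the closure would be shared by both members, so that the comparison would rest on the group at C3. The forecaster thought that a methyl group would do little for either the reactant or the developing quaternary centre. The hydroxy lone pair was expected to stabilise the planar reactant somewhat, which by itself would raise the barrier. The forecaster argued that a carbon leaving planarity between two oxygen atoms would win a stabilising lone-pair interaction that should grow along the path. It reasoned that this gain would outweigh the other effect, so the hydroxy member should have the lower barrier, with a gap that should stay small.

For the energies, what follows is electronic energy at ωB97M-V/def2-TZVP on geometries from B3LYP-D3(BJ)/def2-SVP in the gas phase wherever nothing else is named, with each barrier counted from the minimum at the reactant end of the path. As to the order of the two members, the blind forecast that the hydroxy member would have the lower barrier holds: the barrier in electronic energy above the minimum at the reactant end of the path at ωB97M-V/def2-TZVP//B3LYP-D3(BJ)/def2-SVP in the gas phase for the hydroxy member, 78.3 kcal/mol, is lower than that for the methyl member, 91.2 kcal/mol. On the size of the difference, the blind forecast of 2.0 kcal/mol for the gap by which the hydroxy member would lie below the other, both barriers taken in electronic energy above the minimum at the reactant end of the path at ωB97M-V/def2-TZVP//B3LYP-D3(BJ)/def2-SVP in the gas phase, came out 10.9 kcal/mol too small. In the calculation, the barrier in electronic energy above the minimum at the reactant end of the path at ωB97M-V/def2-TZVP//B3LYP-D3(BJ)/def2-SVP in the gas phase of the hydroxy member lies 12.9 kcal/mol below that of the methyl member.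

Where each step ends is the next question: the reaction energy in electronic energy between the minima at the two ends of the path at ωB97M-V/def2-TZVP//B3LYP-D3(BJ)/def2-SVP in the gas phase for the methyl member, 56.4 kcal/mol, and that for the hydroxy member, 56.1 kcal/mol, are about the same. As for the place of the saddle point on the path, the transition state is central in both members.

The bond to ask about at the saddle point is C3-C1, the one that ends on the varied carbon. For its progress, the bond orders are of Wiberg's kind, in the IAO basis, at B3LYP-D3(BJ)/def2-SVP. By this count, the share of its change in bond order that C3-C1 has made at the transition state of the hydroxy member, 48%, is larger than that at the transition state of the methyl member, 40%. In the optimised structures, C3-C1 at the transition state of the methyl member, 1.96 Å, is longer than that bond at the transition state of the hydroxy member, 1.85 Å. How does the barrier go with the C3-C1 distance at the transition state? In this pair the lower barrier in electronic energy above the minimum at the reactant end of the path at ωB97M-V/def2-TZVP//B3LYP-D3(BJ)/def2-SVP in the gas phase goes with the shorter C3-C1 distance at the transition state.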